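Five atoms make up the ring of the reacting atoms at the saddle point of `C=CC[N:5]=[N+:8]=[N-:4].C1COC([C:2]#[CH:6])O1>>C=CC[n:5]1[n:8][n:4][cH:6][c:2]1C1OCCO1`: N5, N8 and N4 from the azide, C2 and C6 from the alkyne. As drawn, from left to right, this step is a 1,3-dipolar cycloaddition of an azide to an alkyne.

In `C=CC[N:5]=[N+:8]=[N-:4]`, N5 carries an allyl group, N8 the formal positive charge and N4 the formal negative charge. In `[CH:6]#[C:2]C1OCCO1`, C2 and C6 share a triple bond; C6 carries a hydrogen, and C2 is attached to a ring of five atoms, two of them oxygen, through the ring carbon between those two oxygens. The drawn product `C=CC[n:5]1[n:8][n:4][cH:6][c:2]1C1OCCO1` holds a new ring of three nitrogens and two carbons, with the allyl group on N5, the oxygen ring on C2 and a hydrogen on C6. Two bonds form: N5-C2 and N4-C6. C2-C6, N5-N8 and N8-N4 each become bonds of the new ring.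

The saddle point and the minima on both sides were optimised at B3LYP-D3(BJ)/def2-SVP, in gas phase. Two further levels, ωB97M-V/def2-TZVP and ωB97X-D/def2-TZVP, enter as single points on those optimised structures. How high is the barrier of this cycloaddition at the level of the geometry? By how much does the number differ at each of the two single-point levels?

For what comes next, unless something else is named, barriers are counted from the complex of the two partners and given in electronic energy, in the gas phase, at B3LYP-D3(BJ)/def2-SVP.

The differences come ahead of the barriers themselves. With B3LYP-D3(BJ)/def2-SVP as the reference, ωB97M-V/def2-TZVP//B3LYP-D3(BJ)/def2-SVP gives a barrier, counted from the complex of the two partners, that is 3.3 kcal/mol higher, in electronic energy in the gas phase. For the second single-point level, with B3LYP-D3(BJ)/def2-SVP as the reference, ωB97X-D/def2-TZVP//B3LYP-D3(BJ)/def2-SVP gives a barrier, counted from the complex of the two partners, that is 5.1 kcal/mol higher, in electronic energy in the gas phase.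

Now the barriers, in the same order of levels. The reference for both differences is a 16.9 kcal/mol barrier at B3LYP-D3(BJ)/def2-SVP in the gas phase, in electronic energy, above the complex of the two partners. The first single-point level assigns the azide and the alkyne a 20.2 kcal/mol barrier at ωB97M-V/def2-TZVP//B3LYP-D3(BJ)/def2-SVP in the gas phase, in electronic energy, above the complex of the two partners. The second assigns them a 22.0 kcal/mol barrier at ωB97X-D/def2-TZVP//B3LYP-D3(BJ)/def2-SVP in the gas phase, in electronic energy, above the complex of the two partners.

What separates the two ends of the path, the complex of the partners and the finished ring? The calculation gives a -72.4 kcal/mol reaction energy at B3LYP-D3(BJ)/def2-SVP in the gas phase, in electronic energy, between the minima at the two ends of the path. For the first single-point level the entry is a -74.4 kcal/mol reaction energy at ωB97M-V/def2-TZVP//B3LYP-D3(BJ)/def2-SVP in the gas phase, in electronic energy, between the minima at the two ends of the path. The second level closes the series with a -73.9 kcal/mol reaction energy at ωB97X-D/def2-TZVP//B3LYP-D3(BJ)/def2-SVP in the gas phase, in electronic energy, between the minima at the two ends of the path.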